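Let us start with the bonds that have to be made and broken. In `C[CH2:1][N:7]1C[C@H:8]1C>>C[CH-:1][N+:7]1=[C:8](C)C1.[H][H]` the hydrogen H1 leaves C1, the methylene carbon of the N-ethyl group, and the hydrogen H8 leaves C8, a carbon of the three-membered ring. C1-H1 breaks, C8-H8 breaks, and H1-H8 forms as the two hydrogens go off as dihydrogen. Between C1 and C8 stands N7, bonded to both, and the reacting atoms C1, H1, H8, C8 and N7 close a ring of five atoms at the transition state. What remains is `C[CH-:1][N+:7]1=[C:8](C)C1`, drawn with a negative formal charge on C1 and a positive one on N7.

Now we make one change. The methyl member is `C[CH2:1][N:7]1C[C@H:8]1C`, and the hydroxymethyl member is `C[CH2:1][N:7]1C[C@H:8]1CO`. The group that varies sits on C8 itself, an atom that gives up a bond in this step. The added oxygen is one carbon away from C8. Everything else in the two drawings is identical.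

What do we want to know? How high is the climb for each member, and what does the hydroxyl group do to it? How long are the two carbon-hydrogen bonds at each saddle point? How far has each bond come there? Where does the step end in energy?

We need a convention for the energies: the level is ωB97M-V/def2-TZVP//B3LYP-D3(BJ)/def2-SVP in the gas phase and the energies are given in electronic energy, unless something else is named; a barrier is counted from the minimum at the reactant end of the path. With that in hand, the calculation gives a direct comparison: from the methyl member to the hydroxymethyl member the barrier in electronic energy above the minimum at the reactant end of the path at ωB97M-V/def2-TZVP//B3LYP-D3(BJ)/def2-SVP in the gas phase goes up by 1.3 kcal/mol, from 89.1 kcal/mol to 90.4 kcal/mol.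

Next we look at the two transition states, bond by bond. One word on terms: by bond order is meant the Wiberg bond order in the IAO basis, at B3LYP-D3(BJ)/def2-SVP. The varied group stands on C8. C8-H8 is the bond we ask about at once, next to its partner on the ethyl side. For the methyl member the calculation gives that C8-H8 at the transition state of the methyl member, 1.72 Å, is shorter than C1-H1, 1.98 Å. On progress in this member, C1-H1 and C8-H8 are about equally far along at the transition state of the methyl member, and C8-H8 and H1-H8 are about equally far along at the transition state of the methyl member.

We turn to the hydroxymethyl member and ask the same of it. The calculation gives that C8-H8 at the transition state of the hydroxymethyl member, 1.71 Å, is shorter than C1-H1, 1.99 Å. As for C8-H8 against the new bond between the hydrogens, at the transition state of the hydroxymethyl member, C8-H8 and H1-H8 are about equally far along.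

Setting the two saddle points side by side, the calculation finds that the two members are about the same in the H1-H8 distance, the C1-H1 distance, the C8-H8 distance, the share of its change in bond order that H1-H8 has made, the share of its change in bond order that C1-H1 has made and the share of its change in bond order that C8-H8 has made, all at the transition state. On the place of the saddle point along the path, the transition state is late in both members.

That leaves the end of the step, and there the calculation finds that the reaction energy in electronic energy between the minima at the two ends of the path at ωB97M-V/def2-TZVP//B3LYP-D3(BJ)/def2-SVP in the gas phase for the methyl member, 77.4 kcal/mol, and that for the hydroxymethyl member, 78.2 kcal/mol, are about the same.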